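`F[C:9]([CH:3]=[CH2:8])=[CH2:6].c1csc([CH:5]=[O:4])c1`

Two bonds have to be made: C6-C5 forms and C8-O4 forms. No bond breaks outright. In the diene `F[C:9]([CH:3]=[CH2:8])=[CH2:6]`, C6-C9 drops to a single bond and C3-C8 drops to a single bond, while between them C9-C3 rises to a double bond. In the aldehyde `c1csc([CH:5]=[O:4])c1`, C5-O4 drops to a single bond. The fluorine stays on C9 and the thiophene ring stays on C5, which becomes a stereocentre in the product `F[C:9]1=[CH:3][CH2:8][O:4][C@@H:5](c2cccs2)[CH2:6]1`. The product holds a ring of five carbon atoms and one oxygen atom, closed through the methylene ends C6 and C8.

At the saddle point the reacting atoms form a ring of six atoms, and the arrangement is endo. This saddle point and the minima on both sides of it were optimised at B3LYP-D3(BJ)/def2-SVP; every other level named below is a single point on those same structures. Two questions are open. How high does the saddle point lie above the two separated molecules? How does that height differ when the energy is evaluated at another level?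

A convention is needed for any energy: the level is B3LYP-D3(BJ)/def2-SVP in the gas phase and the energies are given in electronic energy, unless something else is named; a barrier is counted from the separated molecules. For the climb from diene and aldehyde to the saddle point the calculation finds a barrier in electronic energy above the separated molecules at B3LYP-D3(BJ)/def2-SVP in the gas phase that comes to 20.5 kcal/mol. On the optimised structures, the same functional with another basis set yields a barrier in electronic energy above the separated molecules at B3LYP-D3(BJ)/def2-TZVP//B3LYP-D3(BJ)/def2-SVP in the gas phase that comes to 24.8 kcal/mol. The third level gives a barrier in electronic energy above the separated molecules at M06-2X/6-311+G(d,p)//B3LYP-D3(BJ)/def2-SVP in the gas phase that comes to 23.8 kcal/mol.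

The reaction energies form a separate set. The geometry's own level gives a -20.5 kcal/mol reaction energy in electronic energy between the separate, relaxed molecules of the two sides at B3LYP-D3(BJ)/def2-SVP in the gas phase. Next stands a -14.1 kcal/mol reaction energy in electronic energy between the separate, relaxed molecules of the two sides at B3LYP-D3(BJ)/def2-TZVP//B3LYP-D3(BJ)/def2-SVP in the gas phase. The third value is a -23.6 kcal/mol reaction energy in electronic energy between the separate, relaxed molecules of the two sides at M06-2X/6-311+G(d,p)//B3LYP-D3(BJ)/def2-SVP in the gas phase.

The differences in the barrier are taken in the same order of levels. Set against B3LYP-D3(BJ)/def2-SVP, B3LYP-D3(BJ)/def2-TZVP//B3LYP-D3(BJ)/def2-SVP raises the barrier, counted from the separated molecules, by 4.3 kcal/mol, both in electronic energy in the gas phase. Set against B3LYP-D3(BJ)/def2-SVP, M06-2X/6-311+G(d,p)//B3LYP-D3(BJ)/def2-SVP raises the barrier, counted from the separated molecules, by 3.3 kcal/mol, both in electronic energy in the gas phase.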